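The task is to follow the step `c1ccc([N+:4](=[CH2:7])[O-:2])cc1.CN(C)[CH:5]=[CH2:9]>>CN(C)[C@H:5]1[CH2:7][N:4](c2ccccc2)[O:2][CH2:9]1` along its path, to locate its transition state and to give the height of its barrier.

The answer starts from the drawn structures. In `c1ccc([N+:4](=[CH2:7])[O-:2])cc1`, N4 carries the phenyl ring, a formal positive charge, a double bond to the methylene carbon C7 and a single bond to O2, which bears a formal negative charge. C7 carries two hydrogens and has N4 as its sole neighbour among the heavy atoms. In `CN(C)[CH:5]=[CH2:9]`, C5 carries the dimethylamino group and one hydrogen, and a double bond joins it to the methylene carbon C9. The groups at the reacting atoms are the phenyl ring, next to C7 and O2, and the dimethylamino group, on C5.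

The product `CN(C)[C@H:5]1[CH2:7][N:4](c2ccccc2)[O:2][CH2:9]1` contains a five-membered ring. Going round it one meets C5, C7, N4, O2, C9 and then C5 again. The phenyl ring stays on N4 and the dimethylamino group stays on C5.

As drawn, from left to right, this step is a 1,3-dipolar cycloaddition of a nitrone to an alkene.

Two bonds form: C7-C5 and O2-C9. C7-N4 drops to a single bond, and C5-C9 drops to a single bond. The transition state of the calculation is exo, and its reacting atoms form a ring of five atoms.

For the numbers to come, unless something else is named, barriers are counted from the complex of the two partners and given in electronic energy, in the gas phase, at B3LYP-D3(BJ)/def2-SVP. For the bonds, by bond order is meant the Wiberg bond order in the IAO basis, by charge the IAO charge.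

Where does the transition state lie? The transition state is reached at 51% of the stretch of the path in which the bonds change.

Now to the atoms of the two new bonds, C7 and C5, O2 and C9. 50% into the stretch of the path in which the bonds change, the electronic energy at B3LYP-D3(BJ)/def2-SVP in the gas phase stands at 19.6 kcal/mol above the complex of the two partners; C7-C5 is 2.19 Å long (bond order 0.39), O2-C9 is 2.09 Å long (0.36).

How high is the barrier? The calculation arrives at a barrier that comes to 19.6 kcal/mol above the complex of the two partners, in electronic energy at B3LYP-D3(BJ)/def2-SVP in the gas phase. Beside it stands a barrier that comes to 23.3 kcal/mol above the complex of the two partners, in electronic energy at ωB97M-V/def2-TZVP//B3LYP-D3(BJ)/def2-SVP in the gas phase.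

Is this transition state early, central or late? Early or late is judged here by the bond orders: on average the two forming bonds have come 41% of their way at the transition state (early under 40%, late over 60%), which makes it central; the place on the way, in per cent of the stretch, is a second measure. The path runs in one stage.

Then the bonds to look at are C7-C5 and O2-C9 once more. 97% into the stretch of the path in which the bonds change, the electronic energy at B3LYP-D3(BJ)/def2-SVP in the gas phase stands at 10.1 kcal/mol below the complex of the two partners; C7-C5 is 1.67 Å long (bond order 0.90), O2-C9 is 1.58 Å long (0.88).

From the point at 97% of that stretch the energy has 10.4 kcal/mol yet to fall to the minimum at the product end of the path. Over the step, the calculation gives a reaction energy of -20.5 kcal/mol between the minima at the two ends of the path, in electronic energy at B3LYP-D3(BJ)/def2-SVP in the gas phase.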